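In `CC(C)Oc1cccc(-[c:2]2[n:8][s:9][c:7](=O)[o:3]2)c1>>CC(C)Oc1cccc([C:2]#[N+:8][S-:9])c1.O=[C:7]=[O:3]` two bonds have to break: C2-O3 and S9-C7. No bond is drawn as forming. The drawn ring has five members. I walk round it: C2, N8, S9, C7, O3. With both cuts made, C7 leaves with O3 and its carbonyl oxygen. C7-O3 rises to a double bond, and C2-N8 to a triple bond. C2 and N8 stay on the aryl ring, with S9 at the end of the chain. N8 carries a formal plus charge and S9 a formal minus charge. The isopropoxy group stays as drawn.

The step drawn here, read from left to right, is a loss of carbon dioxide from a 1,3,4-oxathiazol-2-one to a nitrile sulfide.

Now my questions. How high is the saddle point between these two ends? Which number earns the name barrier? Does that number move when I change the kind of energy? From where do I count?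

I fix my convention. Unless something else is named, an energy here is an electronic energy at ωB97M-V/def2-TZVP on geometries from B3LYP-D3(BJ)/def2-SVP in the gas phase, and a barrier is counted from the reactant at its lowest located minimum. On that footing the climb to the saddle point comes out as a 40.3 kcal/mol barrier in electronic energy above the reactant at its lowest located minimum at ωB97M-V/def2-TZVP//B3LYP-D3(BJ)/def2-SVP in the gas phase.

Now I walk through the kinds of energy in turn. Zero-point energy comes next, and I write down a 38.3 kcal/mol barrier in electronic energy with zero-point energy above the reactant at its lowest located minimum at ωB97M-V/def2-TZVP//B3LYP-D3(BJ)/def2-SVP in the gas phase. For the enthalpy I note a 38.8 kcal/mol barrier in enthalpy above the reactant at its lowest located minimum at ωB97M-V/def2-TZVP//B3LYP-D3(BJ)/def2-SVP in the gas phase. The free energy is my next stop, and the calculation has a 37.0 kcal/mol barrier in free energy (harmonic, 1 atm) above the reactant at its lowest located minimum at ωB97M-V/def2-TZVP//B3LYP-D3(BJ)/def2-SVP in the gas phase. As a shift, going from electronic energy to free energy (harmonic, 1 atm) at B3LYP-D3(BJ)/def2-SVP in the gas phase lowers the barrier, counted from the reactant at its lowest located minimum, by 3.3 kcal/mol. The low modes get their own treatment now, and I hold a 37.5 kcal/mol barrier in free energy (low modes after Grimme, 1 atm) above the reactant at its lowest located minimum at ωB97M-V/def2-TZVP//B3LYP-D3(BJ)/def2-SVP in the gas phase.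

The standard state of a dissolved species is the reference concentration at which its free energy is quoted. Moving to that reference, I arrive at a 37.5 kcal/mol barrier in free energy (low modes after Grimme, 1 M) above the reactant at its lowest located minimum at ωB97M-V/def2-TZVP//B3LYP-D3(BJ)/def2-SVP in the gas phase. The harmonic counterpart stands as a 37.0 kcal/mol barrier in free energy (harmonic, 1 M) above the reactant at its lowest located minimum at ωB97M-V/def2-TZVP//B3LYP-D3(BJ)/def2-SVP in the gas phase.

One question is still open: the zero. The minimum at the reactant end of the path is a starting point of its own. I return to electronic energy and count from that minimum, and I get a 40.1 kcal/mol barrier in electronic energy above the minimum at the reactant end of the path at ωB97M-V/def2-TZVP//B3LYP-D3(BJ)/def2-SVP in the gas phase.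

I turn to where the step leads. The step has a reaction energy in electronic energy between the minima at the two ends of the path at ωB97M-V/def2-TZVP//B3LYP-D3(BJ)/def2-SVP in the gas phase that comes to 16.7 kcal/mol. I also write down a reaction energy in electronic energy between the minima at the two ends of the path at B3LYP-D3(BJ)/def2-SVP in the gas phase that comes to 7.8 kcal/mol.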